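In `C=[C:8]1[O:9][C:1](=O)[C@@:6]1(C)C(=O)N(C)C>>C=[C:8]=[C:6](C)C(=O)N(C)C.O=[C:1]=[O:9]` the bonds that have to be broken are C6-C1 and O9-C8, and the bonds that have to be made into double bonds are C6-C8 and C1-O9. As drawn, from left to right, this step is a loss of carbon dioxide from a 4-alkylidene beta-lactone to an allene. The starting molecule has a four-membered ring, closed through C6, C1, O9 and C8 in that order. C1 is the ring carbonyl carbon: it carries a doubly bonded oxygen and has single bonds to O9 and C6. O9 is the ring oxygen, linking C1 to C8. C8 carries an exocyclic methylene group through a double bond. C6 is a quaternary stereocentre: besides C1 and C8 it bears a methyl group and a dimethylamide group, attached through that group's carbonyl carbon. C6-C1 and O9-C8 lie opposite each other in the ring, and breaking both leaves two fragments, one holding C1 and O9, the other holding C6 and C8. In the carbon dioxide `O=[C:1]=[O:9]`, C1-O9 rises to a double bond. In the allene `C=[C:8]=[C:6](C)C(=O)N(C)C`, C6-C8 rises to a double bond. C8 now stands between two double bonds, one to its methylene carbon and one to C6, and C6 is no longer a stereocentre. In this class one molecule passes through the saddle point; its barriers here are measured from the reactant at its lowest located minimum, at B3LYP-D3(BJ)/def2-SVP, on that level's own geometries and harmonic frequencies, the gas ideal at 1 atm, 298.15 K. Three terms lead from the electronic barrier to the free energy of activation: zero-point energy, thermal enthalpy, and minus the temperature times the entropy, each as a change. -3.8 kcal/mol: that is the correction of this step, whose barrier is 46.4 kcal/mol in electronic energy and 42.6 kcal/mol in free energy. -1.2 kcal/mol is the entropy term by itself: translation and nearly all rotation of the single molecule carry through to the saddle point unchanged. Over 60 counted steps of the class: a median correction of -3.9 kcal/mol, -4.5 kcal/mol to -3.1 kcal/mol for four in five; this step's correction lies inside that range. On a further step of the class take 3.9 kcal/mol off the electronic barrier and keep a margin of 0.8 kcal/mol: that held in at least four of five counted steps. The rule's answer for this step is 42.5 kcal/mol, the calculated barrier 42.6 kcal/mol; they part by 0.1 kcal/mol: inside the margin.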